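Nothing here gets taken on trust, so start with what the drawing itself shows: `CC(=O)[C:5]([C:6](C)=[O:10])=[C:8]=[O:7].CO[C:2]#[CH:3]>>CO[c:2]1[o:10][c:6](C)[c:5](C(C)=O)[c:8](=[O:7])[cH:3]1`. On the left stands a ketene carbon, C8, double-bonded to O7 and to C5. C5 carries two acetyl groups. The labels follow the carbonyl of one of them, C6 with O10, and a methyl group sits on C6. The other acetyl group stands outside the reacting atoms and reappears on C5 on the right of the arrow. In the alkyne, C2 bears a methoxy group, C3 bears a hydrogen, and a triple bond joins these two carbons. The ring on the right of the arrow has six atoms. The chain O10, C6, C5, C8 comes from the ketene, and C2 and C3 come from the alkyne.

As drawn, from left to right, this step is a [4+2] cycloaddition of an alpha-oxoketene with an alkyne to a 4H-pyran-4-one.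

Two bonds must form to close that ring: O10-C2 and C8-C3. In the drawn product, C2 still carries its methoxy group, C3 keeps its hydrogen, and C8 keeps O7. A drawing stays silent on heights and timing, and for those the calculation has to speak. Energies are given in electronic energy at B3LYP-D3(BJ)/def2-SVP in the gas phase, unless something else is named, and a barrier is counted from the complex of the two partners. Bond orders are Wiberg bond orders in the IAO basis and charges are IAO charges.

Start at C8 and C3: where on the path does the transition state lie? The transition state comes at 19% of the stretch of the path in which the bonds change. At that spot, how far apart are C8 and C3, and how far apart are O10 and C2? 19% into the stretch of the path in which the bonds change, the electronic energy at B3LYP-D3(BJ)/def2-SVP in the gas phase stands at 11.9 kcal/mol above the complex of the two partners; O10-C2 is 2.62 Å long (bond order 0.03), C8-C3 is 2.10 Å long (0.32). And how high is the climb to it? The calculation gives a barrier in electronic energy above the complex of the two partners at B3LYP-D3(BJ)/def2-SVP in the gas phase that comes to 11.9 kcal/mol. Beside it stands a barrier in electronic energy above the complex of the two partners at ωB97M-V/def2-TZVP//B3LYP-D3(BJ)/def2-SVP in the gas phase that comes to 16.7 kcal/mol.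

Is one of the two new bonds really further on at that point, or do the distances mislead? At the transition state, C8-C3 is further along than O10-C2. Averaged over the bonds, where does that put the transition state? Judged by how far the bond changes have come at the transition state, 15% on average (under 40% early, over 60% late), the transition state is early; the per cent of the stretch says where it lies on the way, which is another measure.

Do C8-C3 and O10-C2 change together, or one after the other? Along the path C8-C3 changes before O10-C2. Where exactly does each bond pass the middle of its change? C8-C3 reaches half of its change at 32% of the stretch of the path in which the bonds change, and O10-C2 reaches half of its change at 71% of that stretch. The path runs in one stage.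

How long are O10-C2 and C8-C3 by the close of the stretch? 99% into the stretch of the path in which the bonds change, the electronic energy at B3LYP-D3(BJ)/def2-SVP in the gas phase stands at 46.7 kcal/mol below the complex of the two partners; O10-C2 is 1.41 Å long (bond order 0.99), C8-C3 is 1.47 Å long (1.06). The point at 99% of that stretch is not the path's end: its energy stands 17.0 kcal/mol above the minimum at the product end of the path. For the step as drawn, the calculation has a reaction energy in electronic energy between the minima at the two ends of the path at B3LYP-D3(BJ)/def2-SVP in the gas phase that comes to -63.7 kcal/mol.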